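Start with the groups on the reacting atoms, as this drawing has them: `CO[B:4](OC)[C@@H:1]1[CH:6]=[CH:2][CH:5]=[C:9]1C1OCCO1>>CO[B:4](OC)[C:9]1(C2OCCO2)[CH:1]=[CH:6][CH:2]=[CH:5]1`. The step drawn here, read from left to right, is a [1,5]-sigmatropic shift of a boryl group around a cyclopentadiene ring. What sits on C1 in the reactant? A hydrogen and the boron atom B4, besides its two ring neighbours C6 and C9, and the drawing gives C1 a defined configuration. B4 has three neighbours: C1 and the oxygens of two methoxy groups. And next door, on C9? That carbon has no hydrogen; it carries a dioxolane ring, attached through the carbon that lies between the two oxygens of that ring. The dioxolane is a five-membered ring of three carbons and two oxygens. The carbons C1, C6, C2, C5 and C9 form the five-membered carbocycle, with C1 as its one saturated member and with double bonds at C2-C6 and C9-C5. Which bonds must change? B4-C1 breaks and B4-C9 forms, and C9 is the ring neighbour of C1. What happens to the double bonds of the ring? C9-C5 drops to a single bond, and so does C2-C6. C1-C6 rises to a double bond, and so does C5-C2. What is new in the product? C9 is now the saturated ring carbon, bearing both B4 and the dioxolane ring, and C1 bears a hydrogen as its one substituent. The geometries come from B3LYP-D3(BJ)/def2-SVP; the barriers, electronic energies in the gas phase, count from the reactant at its lowest located minimum. +0.7 kcal/mol: by so much this step's barrier moves from B3LYP/def2-SVP, 22.5 kcal/mol, to B3LYP-D3(BJ)/def2-SVP, 23.2 kcal/mol. The median move among 92 steps of its class computed alike is +0.1 kcal/mol; eight of ten moves range from -0.9 kcal/mol to +0.8 kcal/mol: this step lies inside that span. The class's median move, +0.1 kcal/mol, is slight, and the allowance is what counts; take the barrier at B3LYP/def2-SVP of a next step computed alike and add the median of its class; the barrier at B3LYP-D3(BJ)/def2-SVP should lie within 1.0 kcal/mol of that: among the steps counted the allowance covered eight of ten or more. Before anything is added, this step's two barriers stand 0.7 kcal/mol apart; with the median added the sum reads 22.6 kcal/mol and misses by 0.6 kcal/mol: within the allowance. The 92 steps counted include this step.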